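The forecaster could see the drawn structures, the list of bonds that change, the method and the medium; it saw no energy, no distance and no bond order. The structures are these. Propene, `C[CH:9]=[CH2:1]`, meets the amino alcohol `N[CH2:2][CH2:6]O`, and the products are propane, `C[CH2:9][CH3:1]`, and the substituted alkene `N/[CH:2]=[CH:6]/O`. C2 bears the amino group and H2; C6 bears the hydroxyl group and H6. C9 is the propene carbon that bears the methyl group, and C1 is the terminal methylene carbon. Between the reactant side and the product side four bonds to hydrogen change. C9-H2 forms and C1-H6 forms. H2-C2 breaks and H6-C6 breaks. C6-C2 rises to a double bond, and C9-C1 drops to a single bond. The six reacting atoms, four carbons and two hydrogens, form a ring at the transition state.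

The forecaster reasoned that two strong bonds from carbon to hydrogen have to be given up. It reasoned that the only compensation would be the exchange of one pi bond for two new bonds to hydrogen and a new pi bond in the amino alcohol. The amino group and the hydroxyl group were thought to weaken the neighbouring bonds to hydrogen by lone-pair donation, and they were thought to stabilise the emerging double bond by conjugation. The barrier was therefore expected to stay in the range of cyclic double hydrogen transfers from saturated carbon, and the forecaster thought that the two heteroatom groups would bring it down somewhat. The forecaster judged that hydrogenating propene should roughly pay for dehydrogenating the amino alcohol. On that balance the transition state was expected to be central. Each transferring hydrogen was expected to sit roughly in the middle between its two carbons, and the forming bond C9-H2 was expected to be only a little longer than the breaking bond H2-C2.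

The geometry comes before the energies. The saddle point of the calculation has C9-H2 at 1.30 Å and C1-H6 at 1.51 Å and H2-C2 at 1.47 Å and H6-C6 at 1.29 Å at the transition state. For the two forming bonds, C1-H6 at the transition state, 1.51 Å, is longer than C9-H2, 1.30 Å; for the two breaking bonds, H2-C2 at the transition state, 1.47 Å, is longer than H6-C6, 1.29 Å. The forecaster's guess that C9-H2 would be a little longer than H2-C2 does not hold: C9-H2 is the shorter of the two. The distances are set beside bond orders, for which a convention is needed: the charges are IAO charges and the bond orders are of Wiberg's kind, in the IAO basis, at B3LYP-D3(BJ)/def2-SVP on the data set's geometries. The calculation gives C9-H2 with a bond order of 0.55 at the transition state and H2-C2 with a bond order of 0.38 for the hydrogen that goes to the methyl-bearing carbon. For the other hydrogen it gives C1-H6 with a bond order of 0.38 and H6-C6 with a bond order of 0.57. The two carbon-carbon bonds of the ring appear as C6-C2 with a bond order of 1.24 and C9-C1 with a bond order of 1.31. On how far the transfer of H2 stands: C9-H2 stands at 58% of its change in bond order, and H2-C2 stands at 60% of its change in bond order. On the transfer of H6: C1-H6 stands at 39% of its change in bond order, and H6-C6 stands at 39% of its change in bond order. Between the two forming bonds, C9-H2 is further along than C1-H6 at the transition state; between the two breaking bonds, at the transition state, H2-C2 is further along than H6-C6. Over the whole ring, on average the four forming and breaking bonds stand at 49% of their change in bond order at the transition state. The charges that the calculation gives for the two hydrogens are a charge of 0.10 e on H2 and a charge of 0.11 e on H6.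

The next question is how high the saddle point stands. For what follows, energies are given in electronic energy at B3LYP-D3/TZVP in the gas phase, unless something else is named, and a barrier is counted from the separate reactants, each as the data set optimised it on its own. The energies are the RGD1 data set's own, at B3LYP-D3/TZVP; the set assigned the saddle point to this reaction with a trained classifier and reports no path followed from it at a DFT level; bond orders and charges are ours, at B3LYP-D3(BJ)/def2-SVP on the data set's geometries. The calculation gives a barrier of 48.2 kcal/mol in electronic energy at B3LYP-D3/TZVP in the gas phase (above the separate reactants, each as the data set optimised it on its own). The balance between the two sides comes out as a reaction energy of -3.8 kcal/mol in electronic energy at B3LYP-D3/TZVP in the gas phase (between the molecules of the two sides, each as the data set optimised it on its own). For the back reaction the calculation gives a reverse barrier of 52.0 kcal/mol in electronic energy at B3LYP-D3/TZVP in the gas phase (above the separate products, each as the data set optimised it on its own).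

The verdicts are taken item by item. On the height: the blind forecast of 50.0 kcal/mol for the barrier in electronic energy at B3LYP-D3/TZVP in the gas phase (above the separate reactants, each as the data set optimised it on its own) came out 1.8 kcal/mol too high, which counts as a hit. On the forming bond at the methyl-bearing carbon: the blind forecast of 1.42 Å for C9-H2 at the transition state came out 0.12 Å too long, which counts as a hit. On the breaking bond at the amino-bearing carbon: the forecast of 1.38 Å for H2-C2 came out 0.09 Å too short, which counts as a hit. On the look of the saddle point: the blind forecast that the transition state would be central holds: the saddle point is central.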